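The starting structure `O=[S:5]1(=O)[CH2:8][CH:4]=[CH:6][C@@H:7]1C1CCC1` is a sulfone built on a five-membered ring, with a cyclobutyl group on one ring carbon. Sulfur S5 carries two oxygens and is bonded to two carbons, the methylene carbon C8 and the carbon C7. C7 bears the cyclobutyl group and one hydrogen, and it is a stereocentre as drawn. C8 bears two hydrogens and no other substituent. The remaining ring atoms, C4 and C6, share the ring's double bond: C4 is joined to C8, and C6 is joined to C7. Loss of sulfur dioxide, `O=[S:5]=O`, needs both bonds to S5 to go. C8-S5 breaks and C7-S5 breaks. C8-C4 rises to a double bond, C6-C7 rises to a double bond, and C4-C6 drops to a single bond. What remains is a chain of four carbons, C8, C4, C6 and C7, with the cyclobutyl group on C7. The two paths share this list of bonds, and they part at the geometry of the new double bond C6-C7. One path gives the Z-alkene `C=C/C=C\C1CCC1` and the other gives the E-alkene `C=C/C=C/C1CCC1`, from the same reactant.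

The forecaster mistakenly reasoned that C7 and C8 would rotate in the same sense, whereas thermal loss of sulfur dioxide from such a ring is disrotatory and turns them in opposite senses. The cyclobutyl group on C7 would then have to swing either outward or inward. Outward rotation should give the E-alkene, and inward rotation should give the Z-alkene. The forecaster argued that the inward mode would drive the group toward the hydrogens on C8 and toward the departing sulfur dioxide. The outward mode would move it into open space with no such contact. The forecaster thought that the two modes would be electronically equivalent and that only the alkyl group could bias them. The forecaster judged that a cyclobutyl ring would be too rigid to fold away. The forecaster reasoned that the sulfur bridge would keep the termini apart and that this should temper the inward penalty. The forecaster expected that the E-alkene path would have the lower barrier. The forecaster guessed a definite size for the gap between the two barriers.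

For the energies from here on, energies are given in electronic energy at ωB97M-V/def2-TZVP//B3LYP-D3(BJ)/def2-SVP in the gas phase, unless something else is named, and a barrier is counted from the reactant at its lowest located minimum. On the order of the two barriers, the blind forecast that the E-alkene path would have the lower barrier holds: the barrier in electronic energy above the reactant at its lowest located minimum at ωB97M-V/def2-TZVP//B3LYP-D3(BJ)/def2-SVP in the gas phase on the E-alkene path, 32.7 kcal/mol, is lower than that on the Z-alkene path, 37.3 kcal/mol. The blind forecast of 3.0 kcal/mol for the gap by which the E-alkene path would lie below the other, both barriers taken in electronic energy above the reactant at its lowest located minimum at ωB97M-V/def2-TZVP//B3LYP-D3(BJ)/def2-SVP in the gas phase, came out 1.6 kcal/mol too small, which counts as a hit. In the calculation, the barrier in electronic energy above the reactant at its lowest located minimum at ωB97M-V/def2-TZVP//B3LYP-D3(BJ)/def2-SVP in the gas phase of the E-alkene path lies 4.6 kcal/mol below that of the Z-alkene path, and the E-alkene path is favoured over the Z-alkene path, of the paths computed.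

The bonds to sulfur come next at each transition state. The Z-alkene path shows lengths of 2.27 Å for C8-S5 and 2.43 Å for C7-S5 at the Z-alkene transition state. The E-alkene path shows lengths of 2.28 Å for C8-S5 and 2.38 Å for C7-S5 at the E-alkene transition state. Attention turns to the bond at the carbon that bears the cyclobutyl group, and there C7-S5 at the E-alkene transition state, 2.38 Å, is shorter than that bond at the Z-alkene transition state, 2.43 Å. Bond orders are Wiberg bond orders in the IAO basis, at B3LYP-D3(BJ)/def2-SVP. Beyond that one bond, the two paths are about the same in the C8-S5 distance, the mean share of their change in bond order that the two breaking bonds have made and the synchronicity, all at the transition state. As to the position along the path, the transition state is central in both paths. For the product side of each path, the reaction energy in electronic energy between the separate, relaxed molecules of the two sides at ωB97M-V/def2-TZVP//B3LYP-D3(BJ)/def2-SVP in the gas phase on the E-alkene path, 17.1 kcal/mol, is lower than that on the Z-alkene path, 18.5 kcal/mol. Beside these stands a second pair of barriers: the barrier in electronic energy above the reactant at its lowest located minimum at B3LYP-D3(BJ)/def2-SVP in the gas phase on the Z-alkene path, 22.9 kcal/mol, is higher than that on the E-alkene path, 17.9 kcal/mol.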